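What is the barrier of the step `CCOC(C)(C)[CH:9]=[O+:7][BH-:6](C)C>>CCOC(C)(C)[CH2:9][O:7][B:6](C)C`, and how does its value depend on the kind of energy quoted? In the reactant, B6 bears two methyl groups and H6, and it is bonded to O7. O7 is doubly bonded to C9. C9 bears one hydrogen and a carbon that carries two methyl groups and an ethoxy group. As drawn, B6 has a formal negative charge and O7 a formal positive one. The bond H6-C9 forms, B6-H6 breaks and C9-O7 drops to a single bond. Neither formal charge remains in the product. The step drawn here, read from left to right, is a hydride shift from boron to carbon in the Lewis adduct of a borane and a carbonyl compound.

The forecaster reasoned that the positive charge on oxygen made C9 strongly electrophilic. The hydride should therefore be drawn toward C9. The forecaster judged that the boron-hydrogen bond was weak and polarized toward hydrogen. Boron would have to give up part of its tetrahedral geometry, so the step should still cost some energy. The forecaster argued that charge neutralization and a strong boron-oxygen bond would drive the step downhill.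

Energies are given in electronic energy at ωB97M-V/def2-TZVP//B3LYP-D3(BJ)/def2-SVP in the gas phase and a barrier is counted from the reactant at its lowest located minimum, unless something else is named. The calculation arrives at a barrier that comes to 11.9 kcal/mol in electronic energy above the reactant at its lowest located minimum at ωB97M-V/def2-TZVP//B3LYP-D3(BJ)/def2-SVP in the gas phase. The blind forecast of 10.0 kcal/mol for the barrier in electronic energy above the reactant at its lowest located minimum at ωB97M-V/def2-TZVP//B3LYP-D3(BJ)/def2-SVP in the gas phase turned out 1.9 kcal/mol too low, which counts as a hit.

Zero-point energy comes in next, with a barrier that comes to 11.4 kcal/mol in electronic energy with zero-point energy above the reactant at its lowest located minimum at ωB97M-V/def2-TZVP//B3LYP-D3(BJ)/def2-SVP in the gas phase. Enthalpy gives a barrier that comes to 10.9 kcal/mol in enthalpy above the reactant at its lowest located minimum at ωB97M-V/def2-TZVP//B3LYP-D3(BJ)/def2-SVP in the gas phase. Free energy brings a barrier that comes to 13.1 kcal/mol in free energy (harmonic, 1 atm) above the reactant at its lowest located minimum at ωB97M-V/def2-TZVP//B3LYP-D3(BJ)/def2-SVP in the gas phase. On the lighter geometry level, the barrier, counted from the reactant at its lowest located minimum, rises by 1.2 kcal/mol when free energy (harmonic, 1 atm) takes the place of electronic energy at B3LYP-D3(BJ)/def2-SVP in the gas phase.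

The treatment of low modes after Grimme gives each vibration an entropy between that of a harmonic oscillator and that of a free rotor, closer to the rotor the softer the vibration, and it leaves zero-point energy and enthalpy harmonic. This treatment yields a barrier that comes to 12.4 kcal/mol in free energy (low modes after Grimme, 1 atm) above the reactant at its lowest located minimum at ωB97M-V/def2-TZVP//B3LYP-D3(BJ)/def2-SVP in the gas phase. The other standard state comes with a barrier that comes to 13.1 kcal/mol in free energy (harmonic, 1 M) above the reactant at its lowest located minimum at ωB97M-V/def2-TZVP//B3LYP-D3(BJ)/def2-SVP in the gas phase. Its counterpart with the softened modes is a barrier that comes to 12.4 kcal/mol in free energy (low modes after Grimme, 1 M) above the reactant at its lowest located minimum at ωB97M-V/def2-TZVP//B3LYP-D3(BJ)/def2-SVP in the gas phase.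

The step leads to the product `CCOC(C)(C)COB(C)C`. The path closes with a -44.8 kcal/mol reaction energy in electronic energy between the minima at the two ends of the path at ωB97M-V/def2-TZVP//B3LYP-D3(BJ)/def2-SVP in the gas phase. The step also shows a -45.6 kcal/mol reaction energy in electronic energy between the reactant and the product, each at its lowest located minimum at ωB97M-V/def2-TZVP//B3LYP-D3(BJ)/def2-SVP in the gas phase. The path further carries a -44.9 kcal/mol reaction energy in electronic energy between the minima at the two ends of the path at B3LYP-D3(BJ)/def2-SVP in the gas phase. The blind forecast of -32.0 kcal/mol for the reaction energy in electronic energy between the reactant and the product, each at its lowest located minimum at ωB97M-V/def2-TZVP//B3LYP-D3(BJ)/def2-SVP in the gas phase turned out 13.6 kcal/mol too high.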